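On the left of `C/[N:5]=[C:9](\C(F)(F)F)[O:7][c:2]1cccc([N+](=O)[O-])c1>>C[N:5]([C:9](C(F)(F)F)=[O:7])[c:2]1cccc([N+](=O)[O-])c1`, N5 carries a methyl group and a double bond to C9. C9 bears a trifluoromethyl group and O7, and O7 is joined to C2 of a benzene ring with a nitro group meta to C2. On the right, N5 carries the methyl group, the ring and C9. Reading across the arrow, C2-N5 forms and C2-O7 breaks, while O7-C9 rises to a double bond and C9-N5 drops to a single bond.

As drawn, from left to right, this step is a Chapman rearrangement.

The forecaster pictured N5 attacking C2 while the C2-O7 bond breaks. The forecaster reasoned that bond making and bond breaking at one carbon would make the migration demanding. The forecaster reasoned that the nitro group meta to C2 would help only inductively. The forecaster argued that the trifluoromethyl group would weaken N5 as a nucleophile. It thought the same group could make O7 a better leaving group. The forecaster expected the rearrangement to run downhill. It reasoned that the new carbonyl group would outweigh the loss of the reactant's carbon-nitrogen double bond and aryl ether linkage.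

How high is the saddle point? The level is ωB97M-V/def2-TZVP//B3LYP-D3(BJ)/def2-SVP in the gas phase, the energies are given in electronic energy and a barrier is counted from the reactant at its lowest located minimum, unless something else is named. The calculation gives a barrier of 42.3 kcal/mol above the reactant at its lowest located minimum, in electronic energy at ωB97M-V/def2-TZVP//B3LYP-D3(BJ)/def2-SVP in the gas phase. The blind forecast of 38.0 kcal/mol for the barrier in electronic energy above the reactant at its lowest located minimum at ωB97M-V/def2-TZVP//B3LYP-D3(BJ)/def2-SVP in the gas phase lies 4.3 kcal/mol under the calculated value.

One saddle point can be quoted in several kinds of energy. The series opens with a barrier of 40.4 kcal/mol above the reactant at its lowest located minimum, in electronic energy with zero-point energy at ωB97M-V/def2-TZVP//B3LYP-D3(BJ)/def2-SVP in the gas phase. Next comes a barrier of 40.4 kcal/mol above the reactant at its lowest located minimum, in enthalpy at ωB97M-V/def2-TZVP//B3LYP-D3(BJ)/def2-SVP in the gas phase. The free energy of activation is the difference in Gibbs free energy between the saddle point and the reactant. For this step the harmonic treatment yields a barrier of 40.3 kcal/mol above the reactant at its lowest located minimum, in free energy (harmonic, 1 atm) at ωB97M-V/def2-TZVP//B3LYP-D3(BJ)/def2-SVP in the gas phase. Treating the low modes after Grimme yields a barrier of 40.3 kcal/mol above the reactant at its lowest located minimum, in free energy (low modes after Grimme, 1 atm) at ωB97M-V/def2-TZVP//B3LYP-D3(BJ)/def2-SVP in the gas phase. Changing the standard state as well yields a barrier of 40.3 kcal/mol above the reactant at its lowest located minimum, in free energy (low modes after Grimme, 1 M) at ωB97M-V/def2-TZVP//B3LYP-D3(BJ)/def2-SVP in the gas phase.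

The same geometries can also be carried to other levels. The barrier in electronic energy above the reactant at its lowest located minimum in the gas phase, always with the saddle point and the minima on both sides as optimised at B3LYP-D3(BJ)/def2-SVP, comes to 42.9 kcal/mol at B3LYP-D3(BJ)/def2-SVP, 42.4 kcal/mol at B3LYP/6-31G(d), 47.1 kcal/mol at M06-2X/6-31G(d), 42.4 kcal/mol at ωB97X-D/def2-TZVP and 42.3 kcal/mol at ωB97M-V/def2-TZVP. Each of these can then be set against the level of the geometries. With B3LYP-D3(BJ)/def2-SVP as the reference, B3LYP/6-31G(d)//B3LYP-D3(BJ)/def2-SVP moves the barrier, counted from the reactant at its lowest located minimum, by no more than 0.5 kcal/mol, in electronic energy in the gas phase: the two values count as about the same. With B3LYP-D3(BJ)/def2-SVP as the reference, M06-2X/6-31G(d)//B3LYP-D3(BJ)/def2-SVP gives a barrier, counted from the reactant at its lowest located minimum, that is 4.2 kcal/mol higher, in electronic energy in the gas phase. With B3LYP-D3(BJ)/def2-SVP as the reference, ωB97X-D/def2-TZVP//B3LYP-D3(BJ)/def2-SVP moves the barrier, counted from the reactant at its lowest located minimum, by no more than 0.5 kcal/mol, in electronic energy in the gas phase: the two values count as about the same.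

One further variation remains. At B3LYP-D3(BJ)/def2-SVP, in electronic energy, a conductor-like polarizable continuum model of toluene in place of the gas phase lowers the barrier, counted from the reactant at its lowest located minimum, by 1.2 kcal/mol. At B3LYP-D3(BJ)/def2-SVP, in electronic energy, the SMD (solvation model based on density) continuum model of toluene in place of the gas phase lowers the barrier, counted from the reactant at its lowest located minimum, by 1.5 kcal/mol. A second pair of shifts completes the series. At B3LYP-D3(BJ)/def2-SVP, in electronic energy, a conductor-like polarizable continuum model of acetonitrile in place of the gas phase lowers the barrier, counted from the reactant at its lowest located minimum, by 2.2 kcal/mol. At B3LYP-D3(BJ)/def2-SVP, in electronic energy, the SMD (solvation model based on density) continuum model of acetonitrile in place of the gas phase lowers the barrier, counted from the reactant at its lowest located minimum, by 2.7 kcal/mol.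

The step ends with a reaction energy that comes to -18.6 kcal/mol between the minima at the two ends of the path, in electronic energy at ωB97M-V/def2-TZVP//B3LYP-D3(BJ)/def2-SVP in the gas phase. The geometries' own level has a reaction energy that comes to -19.9 kcal/mol between the minima at the two ends of the path, in electronic energy at B3LYP-D3(BJ)/def2-SVP in the gas phase. The calculation also holds a reaction energy that comes to -20.4 kcal/mol between the reactant and the product, each at its lowest located minimum, in electronic energy at ωB97M-V/def2-TZVP//B3LYP-D3(BJ)/def2-SVP in the gas phase. The blind forecast of -17.0 kcal/mol for the reaction energy in electronic energy between the reactant and the product, each at its lowest located minimum at ωB97M-V/def2-TZVP//B3LYP-D3(BJ)/def2-SVP in the gas phase lies 3.4 kcal/mol over the calculated value.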